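Two aryl azides meet the same unsaturated aldehyde, `C=C(C)C=O`, and the reaction as drawn for the first of them is `Clc1ccc([N:4]=[N+:5]=[N-:9])cc1.C[C:7](C=O)=[CH2:3]>>C[C@:7]1(C=O)[N:9]=[N:5][N:4](c2ccc(Cl)cc2)[CH2:3]1`. Read off the drawing, N4 carries the aryl group, and the new N4-C3 bond joins it to C3, the methylene end of the carbon-carbon double bond. N9 is the terminal nitrogen of the azide, and its new bond goes to C7, the carbon that carries the methyl group and the aldehyde group. Two bonds form, N4-C3 and N9-C7, and the ring drawn in the product has five atoms: N4, N5, N9, C7 and C3. The one change is the group on N4, where the 4-chlorophenyl group of `[N-]=[N+]=Nc1ccc(Cl)cc1` gives way to the pentafluorophenyl group of `[N-]=[N+]=Nc1c(F)c(F)c(F)c(F)c1F`. The varied group therefore stands directly on an atom that gains a bond.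

The forecaster reasoned that a strongly withdrawing aryl group would lower the empty orbital of the azide. It expected the pentafluorophenyl azide to gain more from the interaction in which the azide accepts density from the alkene. The forecaster argued that the withdrawing ring would also make the azide easier to bend. It thought the ortho fluorines would cost the ring part of its conjugation with the azide in the reactant, and it expected less to be lost on reaching the transition state. The forecaster judged that the opposing channel of donation from the azide to the alkene would matter less. The forecaster expected the pentafluorophenyl member to have the lower barrier, and it also guessed the size of the gap.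

Here the level is ωB97M-V/def2-TZVP//B3LYP-D3(BJ)/def2-SVP in the gas phase, energies are told in electronic energy and a barrier is measured from the separated molecules, save where something else is named. The blind forecast that the pentafluorophenyl member would have the lower barrier holds: the barrier in electronic energy above the separated molecules at ωB97M-V/def2-TZVP//B3LYP-D3(BJ)/def2-SVP in the gas phase for the 4-chlorophenyl member, 19.9 kcal/mol, is higher than that for the pentafluorophenyl member, 18.4 kcal/mol. On the size of the gap, the blind forecast of 2.0 kcal/mol for the gap by which the pentafluorophenyl member would lie below the other, both barriers taken in electronic energy above the separated molecules at ωB97M-V/def2-TZVP//B3LYP-D3(BJ)/def2-SVP in the gas phase, came out 0.5 kcal/mol too large, which counts as a hit. Stated from one member to the other, the barrier in electronic energy above the separated molecules at ωB97M-V/def2-TZVP//B3LYP-D3(BJ)/def2-SVP in the gas phase of the pentafluorophenyl member lies 1.5 kcal/mol below that of the 4-chlorophenyl member.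

The varied group stands on N4. The next bond to ask about is N4-C3, with N9-C7 beside it. N9-C7 at the transition state of the 4-chlorophenyl member, 2.26 Å, is longer than N4-C3, 2.06 Å. N4-C3 at the transition state of the pentafluorophenyl member, 2.07 Å, is shorter than N9-C7, 2.24 Å. For how far each bond has changed, by bond order is meant the Wiberg bond order in the IAO basis, at B3LYP-D3(BJ)/def2-SVP. The two members are about the same in the N4-C3 distance, the N9-C7 distance, the share of its change in bond order that N4-C3 has made and the share of its change in bond order that N9-C7 has made, all at the transition state. As to the position of the saddle point on the path, the transition state is early in both members.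

At the end of the step, the reaction energy in electronic energy between the separate, relaxed molecules of the two sides at ωB97M-V/def2-TZVP//B3LYP-D3(BJ)/def2-SVP in the gas phase for the 4-chlorophenyl member, -27.4 kcal/mol, and that for the pentafluorophenyl member, -26.5 kcal/mol, are about the same. The final comparison uses the method that gave the geometries: the barrier in electronic energy above the separated molecules at B3LYP-D3(BJ)/def2-SVP in the gas phase for the pentafluorophenyl member, 12.1 kcal/mol, is lower than that for the 4-chlorophenyl member, 13.6 kcal/mol.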